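`C[C@@H:1](c1c(F)c(F)c(F)c(F)c1F)[c:5]1[n:6][o:9][c:2](=O)[o:7]1`

A single carbon, C1, stands next to the heterocycle: it carries a methyl group, one hydrogen and a pentafluorophenyl ring, and its fourth bond goes to C5 of a five-membered ring made of C5, N6, O9, C2 and O7. The whole change as drawn is `C[C@@H:1](c1c(F)c(F)c(F)c(F)c1F)[c:5]1[n:6][o:9][c:2](=O)[o:7]1>>C[C@@H:1](c1c(F)c(F)c(F)c(F)c1F)[N:6]=[C:5]=[O:7].O=[C:2]=[O:9]`. The step drawn here, read from left to right, is a loss of carbon dioxide from a dioxazolone to an isocyanate (the Lossen type).

What does the ring itself carry? C5 bears C1 as its substituent. C2 bears a carbonyl oxygen outside the ring and stands between the ring oxygens O9 and O7. N6 lies between C5 and O9 and bears nothing beyond these two ring neighbours. O7 closes the ring back to C5.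

Which bonds are lost? Three bonds break: C1-C5, N6-O9 and C2-O7. The ring is cut at N6-O9 and at C2-O7, which parts it into two fragments: one holds C5, N6 and O7, the other holds O9, C2 and the carbonyl oxygen. The cut at C1-C5 takes C1 off the ring carbon.

What is new? One bond forms, C1-N6, so C1 now bears nitrogen in the place of C5; its methyl group, hydrogen and pentafluorophenyl ring stay on it, with the stereocentre drawn in the same sense. C5-O7 rises to a double bond, and C5 now stands between N6 and O7 as the carbon of the isocyanate group. O9-C2 rises to a double bond, and C2 leaves as the carbon of carbon dioxide, doubly bound to both its oxygens.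

Geometries from B3LYP-D3(BJ)/def2-SVP; on them electronic energies in the gas phase, barriers from the reactant at its lowest located minimum. This step's barrier reads 38.5 kcal/mol at B3LYP/def2-SVP and 38.2 kcal/mol at B3LYP-D3(BJ)/def2-SVP, a move by -0.3 kcal/mol. Its class, 132 steps computed alike, has a median of -0.3 kcal/mol for that change, with eight of ten from -0.5 kcal/mol to -0.1 kcal/mol: this step lies inside that span. Add the class's median to a barrier at B3LYP/def2-SVP: in eight of ten or more of these steps the sum lay within 0.2 kcal/mol of the barrier at B3LYP-D3(BJ)/def2-SVP; on a next step of the class allow for as much. For this step the sum is 38.2 kcal/mol and the barrier at B3LYP-D3(BJ)/def2-SVP 38.2 kcal/mol: 0.0 kcal/mol apart, within the allowance.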